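What lay in front of the forecaster was the reaction as drawn, the bonds that change, the level and the medium; every number of the calculation stayed out of sight. Drawn with labels on the reacting atoms, the step is `F/[CH:8]=[CH:5]/[CH:3]=[CH:2]/COC[CH:7]=[CH2:1]>>F[C@@H:8]1[CH2:1][C@H:7]2COC[C@@H:2]2[CH:3]=[CH:5]1`. As drawn, from left to right, this step is an intramolecular Diels-Alder reaction.

Start with what anyone can read off that drawing. The open chain carries a fluorine on C8, and C8, C5, C3 and C2 make up the diene, two double bonds joined by the single bond C3-C5. From C2 a methylene, the ether oxygen and a second methylene lead across to C7. C7 is double-bonded to C1, the terminal carbon of a vinyl group. So the molecule holds both partners of the reaction on one chain, joined by a tether of three atoms. Two bonds form, C2-C7 and C8-C1. C3-C5 rises to a double bond, C2-C3 and C5-C8 drop to single bonds, and C7-C1 drops to a single bond as well. The drawn product holds a six-membered carbon ring fused to a five-membered ring with the ether oxygen in it. C8, C7 and C2 become stereocentres, and the fluorine stays on C8. The transition state at issue has a trans ring fusion.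

From these structures the forecaster reasoned that neither partner would bring an activating group. The fluorine on C8 was thought to perturb the diene only mildly. The ether tether was expected to add little electronic bias. The forecaster argued that a tether this short would have to twist and stretch to reach the vinyl group on the trans path. The forecaster concluded that the barrier would sit somewhat above that of a simple unactivated diene with a plain terminal alkene. Turning to the saddle point, the forecaster reasoned that the tether would pull C2 and C7 toward each other. C2-C7 should then be the shorter of the two new bonds. C8-C1 would join the fluorine-bearing end of the diene to the terminal methylene and would stay longer. The forecaster pictured a transition state in the middle of the path, with both new bonds still stretched and the double bonds only partly disturbed.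

Now the calculation takes over, and the height of the climb comes first. What follows is electronic energy at B3LYP-D3(BJ)/def2-SVP in the gas phase, with each barrier counted from the minimum at the reactant end of the path, wherever nothing else is named. How high is the barrier for this trans path? The calculation arrives at a barrier that comes to 17.5 kcal/mol in electronic energy above the minimum at the reactant end of the path at B3LYP-D3(BJ)/def2-SVP in the gas phase. The blind forecast of 28.0 kcal/mol for the barrier in electronic energy above the minimum at the reactant end of the path at B3LYP-D3(BJ)/def2-SVP in the gas phase lies 10.5 kcal/mol over the calculated value. The step as a whole comes with a reaction energy that comes to -38.5 kcal/mol in electronic energy between the minima at the two ends of the path at B3LYP-D3(BJ)/def2-SVP in the gas phase.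

Next come the distances across the two new bonds. The optimised structure has C2-C7 at 2.19 Å at the transition state. The forecast of 2.18 Å for C2-C7 is 0.01 Å shorter than the calculated value and counts as a hit. Across the other end of the diene there is C8-C1 at 2.29 Å. The forecast of 2.40 Å for C8-C1 is 0.11 Å longer than the calculated value and counts as a hit. The finished ring has C2-C7 at 1.53 Å at the product end of the path and C8-C1 at 1.53 Å.

By bond order is meant the Wiberg bond order in the IAO basis, by charge the IAO charge. How far has the bonding itself moved at the saddle point? The two new bonds carry C2-C7 with a bond order of 0.34 at the transition state and C8-C1 with a bond order of 0.33. The diene chain shows C3-C5 with a bond order of 1.37, C2-C3 with a bond order of 1.48 and C5-C8 with a bond order of 1.48. The vinyl group has C7-C1 with a bond order of 1.53.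

Charges are the next check, each atom at the start of the path beside the same atom at the saddle point. C2 carries a charge of -0.16 e on C2 at the reactant end of the path and then a charge of -0.13 e on C2 at the transition state. C8 carries a charge of 0.16 e on C8 at the reactant end of the path and then a charge of 0.17 e on C8 at the transition state. C7 carries a charge of -0.13 e on C7 at the reactant end of the path and then a charge of -0.13 e on C7 at the transition state. C1 carries a charge of -0.30 e on C1 at the reactant end of the path and then a charge of -0.31 e on C1 at the transition state.

What remains is where on the path this saddle point stands. One figure for the pair of new bonds is a synchronicity of 0.99 at the transition state. At the transition state, C2-C7 and C8-C1 are about equally far along. C2-C7 has covered 34% of the way to its product bond order at the transition state, and C8-C1 has covered 33% of the way to its product bond order. Along the path the bonds change in one stage. On average the two forming bonds stand at 34% of their change in bond order at the transition state. The blind forecast that the transition state would be central does not hold: the saddle point is early.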